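We have on the board an open chain: a diazene end group, a methylene, a quaternary carbon carrying a methyl and an amino group, and an isopropyl group. `[H]/[N:5]=[N:8]/[CH2:6][C:3](C)(N)[CH:4](C)C>>C[C:4](C)=[C:3](C)N.[NH2:5][N:8]=[CH2:6]` The products are an enamine with a fully substituted double bond and the hydrazone of formaldehyde. N5-H4 forms, while C4-H4 and C3-C6 break. The reacting atoms form a ring of six atoms at the transition state, and where the path ends, the product molecules lie side by side in one complex.

Atom by atom, the IAO charge, at B3LYP-D3(BJ)/def2-SVP, in e at the reactant end of the path, then at the transition state, then at the product end: H4 0.11, 0.18, 0.23; C4 -0.08, -0.12, -0.08; C3 0.15, 0.20, 0.11; C6 -0.16, -0.24, -0.23; N8 -0.12, -0.17, -0.14; N5 -0.28, -0.40, -0.38.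

N5 is the terminal nitrogen of the diazene group, the one that already carries a hydrogen and is joined to N8 by the drawn double bond. In the calculation, the largest shift toward negative charge among the named atoms on the way to the transition state is N5's: 0.12 e. Summed without regard to sign, the charge on the named atoms is larger at the transition state than at either end of the path.

Bond by bond, the Wiberg order (IAO basis, at B3LYP-D3(BJ)/def2-SVP) at the reactant end of the path, the transition state, the product end: N5-H4 0.00, 0.35, 0.87; C4-H4 0.93, 0.55, 0.02; C3-C6 0.95, 0.26, 0.00; C3-C4 0.96, 1.21, 1.69; C6-N8 1.01, 1.57, 1.85; N5-N8 1.95, 1.38, 1.18.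

C3-C6 is the bond that ties the methylene next to the diazene group to the quaternary carbon bearing the amino group; N5-H4 joins the isopropyl hydrogen to the terminal nitrogen across the ring. On our whiteboard we write beside them that among the bonds that form or break the one furthest along at the transition state is C3-C6, which breaks, at 72% of its change in bond order; the one least far along is N5-H4, which forms, at 41%.

At N5 two of the changing bonds meet, the one to the incoming hydrogen H4 and the one to its nitrogen neighbour N8. Reactant end of the path, transition state, product end: in that order, the sum of the Wiberg orders of the changing bonds that end at one atom: N5 (N5-H4 and N5-N8): 1.95, 1.73, 2.05, the transition state's the lowest of the three.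

For the passage of H4 from the isopropyl carbon to the diazene nitrogen, with the chain parting at the methylene, we obtain a 47.8 kcal/mol barrier in electronic energy above the minimum at the reactant end of the path at ωB97M-V/def2-TZVP//B3LYP-D3(BJ)/def2-SVP in the gas phase.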